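A: The forecaster saw the structures, the bonds that change, the level and the medium, and it saw none of the calculated numbers.

B: Then show me what it saw.

A: The step as drawn is `C(c1ccc(cc1)C(C)C)(=O)c1cn(nn1)-c1[c:2]([O-:9])ccc(c1)C.[CH3:8][Br:6]>>[O:9]([CH3:8])[c:2]1ccc(C)cc1-n1nnc(c1)C(=O)c1ccc(cc1)C(C)C.[Br-:6]`. O9 carries the formal negative charge and sits on C2 of an aryl ring. A triazole ring bonded through nitrogen stands on the neighbouring ring carbon, and that triazole carries a ketone. C8 is the methyl carbon bonded to Br6. O9-C8 forms and C8-Br6 breaks. Call the anion the substrate and its partner the bromomethane.

B: What kind of step is that?

A: What happens here is an SN2 attack on an alkyl halide by an aryloxide.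

B: What did the forecaster reason from the structures?

A: It reasoned that O9 would attack C8 from the side opposite Br6. The forecaster judged that a methyl carbon and a good bromide leaving group should make this attack easy.

B: And the oxygen?

A: The forecaster argued that the charge on O9 would be spread into the ring and that the neighbouring triazolyl ring would withdraw further density. It thought the distant ketone would add a little more stabilisation. It concluded that this oxygen would be much less aggressive than a simple alkoxide. The barrier should therefore be higher than for a hard alkoxide.

B: Did that reasoning reach the geometry?

A: It reasoned that a strong new carbon-oxygen bond would make the step exothermic, and that this would point to a somewhat early transition state. The forecaster expected a stretched C8-Br6 bond and a long O9-C8 contact.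

B: Now the calculation. What is the footing?

A: The scale is gas-phase electronic energy, from the two partners' complex, save where noted. Energies and structures are those of a neural network potential named OrbMol v2.

B: How high is the step?

A: The computation finds a barrier of 14.3 kcal/mol. The blind guess of 11.0 kcal/mol for the barrier turned out 3.3 kcal/mol too low. The barrier belongs to one starting conformer.

B: What do the bonds look like at the saddle point?

A: Wiberg bond orders and charges come from GFN2-xTB. The saddle point shows O9-C8 with a bond order of 0.34 at the saddle and C8-Br6 with a bond order of 0.57. Beside them stands C2-O9 with a bond order of 1.33.

B: And the charge?

A: The substrate has given up charge at the saddle point, and the bromomethane has taken up charge at the saddle point.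

B: Give me the bond to bromine in ångström.

A: The reactant has a C8-Br6 length of 1.96 Å at the path's start, and the saddle point has C8-Br6 of length 2.37 Å at the transition state. The guess of 2.23 Å for C8-Br6 was 0.14 Å too short.

B: And the bond to oxygen?

A: The computed saddle point has O9-C8 measuring 2.00 Å at the transition state, and the product has O9-C8 of length 1.43 Å at the path's product end. The blind guess of 2.08 Å for O9-C8 at the transition state came out 0.08 Å too long. The potential mimics ωB97M-V with def2-TZVPD.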